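The groups at the reacting atoms can be read from the drawing of `COC(=O)[C@@]1(CO)C[C@:9]2(C)[N:3]=[CH:4][C@H:5]1[N:2]=[N:8]2>>COC(=O)[C@@]1(CO)C[C:9](C)=[N:3][CH:4]=[CH:5]1.[N:2]#[N:8]`. C9 carries a methyl group, and its fourth neighbour beyond N3 and N8 is a methylene carbon. C5 carries one hydrogen, and its carbon neighbour outside the reacting set is a quaternary carbon bearing a methyl ester group and a hydroxymethyl group. That quaternary carbon is bonded to the methylene carbon, which places the ester and the hydroxymethyl group next to C5 and two bonds away from C9. C4 carries one hydrogen, while N2, N3 and N8 bear no substituent. No atom in the drawing has a formal charge. The step drawn here, read from left to right, is a retro-Diels-Alder loss of dinitrogen from the bicyclic adduct of an azine and an alkene.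

In the reactant `COC(=O)[C@@]1(CO)C[C@:9]2(C)[N:3]=[CH:4][C@H:5]1[N:2]=[N:8]2`, C9 and C5 are joined by three bridges of two atoms each. One bridge is N3 and C4, drawn with a carbon-nitrogen double bond. One is N8 and N2, drawn with a nitrogen-nitrogen double bond. The third is the methylene carbon and the quaternary carbon, joined by a single bond. Each pair of bridges closes a six-membered ring.

Two bonds break in the step: C9-N8 and N2-C5. These are the two bonds that tie the nitrogen bridge to the carbon skeleton. N8-N2 rises to a triple bond, and the pair of nitrogen atoms leaves as dinitrogen, `N#N`. In the part left behind, C9-N3 rises to a double bond, C4-N3 drops to a single bond, and C5-C4 rises to a double bond.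

The product `COC(=O)[C@@]1(CO)C[C:9](C)=[N:3][CH:4]=[CH:5]1` has one six-membered ring, made up of C9, N3, C4, C5, the quaternary carbon and the methylene carbon, with N3 as its one nitrogen atom. Its two double bonds stand in sequence along the chain C9, N3, C4, C5. The methyl group remains on C9, C5 and C4 each keep their hydrogen, and the quaternary carbon keeps its ester and hydroxymethyl groups. The drawing makes and breaks no bond to any of these groups. The drawn stereocentres at C9 and C5 are gone in the product, and the one at the quaternary carbon remains.

Counted from the minimum at the reactant end of the path, the energies are electronic, at B3LYP-D3(BJ)/def2-SVP in the gas phase; how far a bond has come is measured by the share made of its change in Wiberg bond order from end to end of the path. 6.3 kcal/mol up to the saddle point, -38.5 kcal/mol from end to end of the path. The saddle point in numbers: C9-N8 1.79 Å (bond order 0.58) and N2-C5 1.84 Å (bond order 0.58). The 376 steps of its class, computed alike, have a median of 39% for how far the two breaking bonds have come at the saddle point, and eight of ten lie between 36% and 42%; here it is 37% on the mean: this step lies at the lower edge of that span, within a point of its end. These steps split at their median reaction energy, -35.3 kcal/mol: the more downhill half has its saddle points at a median of 38%, the other half at 39%: within a point of each other: in this class the two halves do not part; this step is of the more downhill half. Beside two other classes computed alike, from the most downhill on, each with its median reaction energy and the median of how far the bonds have come at its saddle points: this step's class, 376 steps: -35.3 kcal/mol, 39%; a [2+2] cycloaddition of a ketene with a carbonyl compound to a beta-lactone, 379 steps: -30.4 kcal/mol, 34%; a 1,3-borotropic shift of an allylboron compound, 155 steps: +4.5 kcal/mol, 54%. A next step of this step's class has 3 points to allow for around the class's median: eight of ten or more of its steps keep within that.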